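Notes to self on the vinyl shift in `C=[CH:8][O:9][CH2:6][N:2](O)C=C`. The forecaster thought at once of a four-centre group transfer. The drawn structures say what has to happen. N2 carries a hydroxyl group and a vinyl group and is bonded to the methylene carbon C6. C6 is bonded to the ether oxygen O9, and O9 carries the vinyl carbon C8. On the product side stand `C=O` and `C=CN(O)C=C`. The whole step with labels is `C=C[N:2](O)[CH2:6][O:9][CH:8]=C>>[O:9]=[CH2:6].C=C[N:2](O)[CH:8]=C`. N2-C8 forms, C8-O9 breaks, C6-N2 breaks, and C6-O9 rises to a double bond. The reacting atoms N2, C6, O9 and C8 make a ring of four atoms at the transition state.

Now the reasoning from structures alone. The forecaster reasoned that a shift of this kind across a small ring is disfavoured by symmetry and should pass through an electronically poor transition state. On the barrier it expected a value above what ordinary pericyclic reactions need. The forecaster argued, mistakenly, that the nitrogen could push toward C6 and help to release the carbonyl fragment, when such a push would strengthen the C6-N2 bond that has to break. It reasoned that C8 would be a poor place for the nitrogen to attack, since the reactive end of the vinyl ether was thought to be the terminal carbon, a mistaken premise here, as that end is reactive toward electrophiles, not nucleophiles. The lone pairs on O9 and the hydroxyl group on N2 were expected to help only a little. The forecaster concluded that the donor nitrogen and the release of a stable carbonyl compound should bring the barrier somewhat under that of a plain uncatalysed four-centre shift. For the geometry it pictured a synchronous ring, in which the breaking C8-O9 and the forming N2-C8 would both be stretched contacts at a like stage of change. The transition state should then lie midway between the two ends, which is to say central.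

On to the computed structure, geometry before energy. The optimised saddle point carries a single imaginary frequency of 614i cm-1. At the reactant end the ether link starts with C8-O9 at 1.36 Å at the reactant end of the path. The forming bond is found with N2-C8 at 1.69 Å at the transition state. The forecast of 2.05 Å for N2-C8 came out 0.36 Å too long. For reference, the finished bond has N2-C8 at 1.39 Å at the product end of the path. The bond to the leaving oxygen shows C8-O9 at 1.78 Å at the transition state. On that length, the forecast of 1.95 Å for C8-O9 came out 0.17 Å too long. The third bond of the ring goes from C6-N2 at 1.43 Å at the reactant end of the path to C6-N2 at 1.52 Å at the transition state.

How far has each bond come? A convention is needed here: by bond order is meant the Wiberg bond order in the IAO basis, by charge the IAO charge, at B3LYP-D3(BJ)/def2-SVP. By that count, N2-C8 stands at 58% of its change in bond order at the transition state, and C8-O9 stands at 53% of its change in bond order. For the bond between the methylene carbon and the nitrogen, C6-N2 stands at 17% of its change in bond order. The bond order of C6-N2 at the transition state, 0.85, is larger than that of C8-O9, 0.50. Regarding the sequence, along the path N2-C8 and C8-O9 change together, and along the path C6-N2 lags behind N2-C8. The imaginary mode can be split the same way: of the stretching of the three forming and breaking bonds in the imaginary mode, C8-O9 makes up 52%, and of the stretching of the three forming and breaking bonds in the imaginary mode, C6-N2 makes up 5%. The path runs in one stage. On average the three forming and breaking bonds stand at 43% of their change in bond order at the transition state. As to where the saddle point sits, the blind forecast that the transition state would be central holds: the transition state is central.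

The charges are worth writing down for O9, which goes from O9 with a charge of -0.35 e at the reactant end of the path to O9 with a charge of -0.54 e at the transition state. For the nitrogen the optimised structures have N2 with a charge of -0.03 e at the reactant end of the path and N2 with a charge of 0.13 e at the transition state.

Last the energies, and their convention comes with them: what follows is electronic energy at ωB97M-V/def2-TZVP on geometries from B3LYP-D3(BJ)/def2-SVP in the gas phase wherever nothing else is named, with each barrier counted from the minimum at the reactant end of the path. Between the two ends of the path the calculation finds a 15.4 kcal/mol reaction energy in electronic energy between the minima at the two ends of the path at ωB97M-V/def2-TZVP//B3LYP-D3(BJ)/def2-SVP in the gas phase. Two other functionals are kept for my own check. One gives a barrier in electronic energy above the minimum at the reactant end of the path at B3LYP-D3(BJ)/def2-SVP in the gas phase that comes to 64.4 kcal/mol. Another gives a barrier in electronic energy above the minimum at the reactant end of the path at M06-2X/def2-TZVP//B3LYP-D3(BJ)/def2-SVP in the gas phase that comes to 62.3 kcal/mol. The reference value is a barrier in electronic energy above the minimum at the reactant end of the path at ωB97M-V/def2-TZVP//B3LYP-D3(BJ)/def2-SVP in the gas phase that comes to 60.8 kcal/mol. Set against this number, the blind forecast of 48.0 kcal/mol for the barrier in electronic energy above the minimum at the reactant end of the path at ωB97M-V/def2-TZVP//B3LYP-D3(BJ)/def2-SVP in the gas phase came out 12.8 kcal/mol too low.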